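`C[C:7](=[O:9])/[C:2](N)=[CH:4]/O`

The ring of atoms in which the bonds change has four members at the saddle point, C2, C4, O9 and C7, and this is the step to keep in mind: `C[C:7](=[O:9])/[C:2](N)=[CH:4]/O>>C[C:7]1=[C:2](N)[C@H:4](O)[O:9]1`. This step is classed by the bonds that change in it: a carbon-oxygen bond forms, a carbon-carbon single bond becomes a double bond, a carbon-carbon double bond becomes a single bond and a carbon-oxygen double bond becomes a single bond; the other members are steps that start from one molecule, taken from a public data set and computed anew, that share this pattern. The class takes in which changing bonds share an atom and leaves out all else in a structure; in size the members go up to 8 non-hydrogen atoms. Now the drawing, atom by atom. The reactant `C[C:7](=[O:9])/[C:2](N)=[CH:4]/O` is an open chain with no ring anywhere. C7 is a carbonyl carbon: it carries a methyl group, holds O9 by a double bond and is singly bonded to C2. C2 carries an amino group and is double-bonded to C4. C4 stands at the end of the chain and carries a hydroxyl group and one hydrogen. Note the oxygen that reacts: it is the carbonyl oxygen O9, while the hydroxyl oxygen on C4 takes no part in any changing bond. The new bond C4-O9 forms. C2-C4 drops to a single bond. C7-C2 rises to a double bond. C7-O9 drops to a single bond. Reactant and product are isomers. What is new in the product `C[C:7]1=[C:2](N)[C@H:4](O)[O:9]1` is a four-membered ring with O9 as its one oxygen. C4 now bears two oxygens and its hydrogen and is drawn as a stereocentre, and the methyl group on C7 and the amino group on C2 sit on the ring double bond. Both barriers count from the minimum at the reactant end of the path, at B3LYP-D3(BJ)/def2-SVP in the gas phase, with geometries and harmonic frequencies of that level; in this class one molecule passes through the saddle point. To the electronic barrier is added the change in zero-point energy, the energy that a molecule's vibrations keep even at absolute zero. -0.9 kcal/mol: that is the correction of this step, whose barrier is 44.5 kcal/mol in electronic energy and 43.6 kcal/mol with zero-point energy. 108 steps counted for the class: a median correction of -0.9 kcal/mol, four in five between -1.6 kcal/mol and -0.3 kcal/mol; this step's correction lies inside that range. Taking 0.9 kcal/mol off the electronic barrier of each of these steps gave the one with zero-point energy to within 0.7 kcal/mol in at least four cases in five: the margin to keep. Here: 43.6 kcal/mol with the median correction, 43.6 kcal/mol by the calculation: 0.0 kcal/mol apart, inside the margin.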